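`[CH:9]#[N+:3][CH2-:6].C/[CH:7]=[CH:8]/C`

A single group separates the two reactions: the substituent on C8 of the alkene is a methyl group in `C/C=C/C` and an ethoxycarbonyl group in `C/C=C/C(=O)OCC`. Everything else stays the same, including the other reactant, `[CH:9]#[N+:3][CH2-:6]`, in which the terminal carbon C9 and the methylene end C6 are both bound to N3. With its labels, the ethoxycarbonyl member is the reaction `[CH:9]#[N+:3][CH2-:6].CCOC(=O)/[CH:8]=[CH:7]/C>>CCOC(=O)[C@H:8]1[CH2:6][N:3]=[CH:9][C@@H:7]1C`. The methyl member carries a methyl group in place of the ester group: `[CH:9]#[N+:3][CH2-:6].C/[CH:7]=[CH:8]/C>>C[C@@H:7]1[CH:9]=[N:3][CH2:6][C@H:8]1C`. In both, C9-C7 and C6-C8 form, N3-C9 drops from a triple to a double bond, and C7-C8 drops to a single bond. The drawn product contains a five-membered ring holding one nitrogen atom. The varied group sits directly on a reacting atom, C8, which gains a bond to C6. The other alkene carbon, C7, carries a methyl group in both members and gains a bond to C9.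

Two questions are open. How high is the barrier with each group on C8? And does C6-C8, the new bond at that carbon, come to the transition state in the same measure in both members? For all that comes next, energies are given in electronic energy at ωB97M-V/def2-TZVP//B3LYP-D3(BJ)/def2-SVP in the gas phase, unless something else is named, and a barrier is counted from the separated molecules. In the calculation, going from the methyl member to the ethoxycarbonyl member lowers the barrier in electronic energy above the separated molecules at ωB97M-V/def2-TZVP//B3LYP-D3(BJ)/def2-SVP in the gas phase by 7.6 kcal/mol, from 10.5 kcal/mol to 2.9 kcal/mol.

The transition states of the two members are taken bond by bond, and here the bond orders are of Wiberg's kind, in the IAO basis, at B3LYP-D3(BJ)/def2-SVP. The bond to ask about next is C6-C8, which ends on the carbon carrying the varied group. For this bond, the share of its change in bond order that C6-C8 has made at the transition state of the ethoxycarbonyl member, 17%, is smaller than that at the transition state of the methyl member, 26%. Then comes C9-C7, which ends on C7, the carbon whose methyl group is common to both members. How do the two members compare there, and in the mean over both forming bonds? The computed structures give this answer: the two members are about the same in the mean share of their change in bond order that the two forming bonds have made and the share of its change in bond order that C9-C7 has made, all at the transition state. Within the methyl member, the two forming bonds can be set against each other: C6-C8 and C9-C7 are about equally far along at the transition state of the methyl member.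

How evenly do the two bonds change in each member? The synchronicity at the transition state of the methyl member, 0.99, is larger than that at the transition state of the ethoxycarbonyl member, 0.74. As for the position on the path, the transition state is early in both members. And where does each step end? The reaction energy in electronic energy between the separate, relaxed molecules of the two sides at ωB97M-V/def2-TZVP//B3LYP-D3(BJ)/def2-SVP in the gas phase for the methyl member, -74.9 kcal/mol, and that for the ethoxycarbonyl member, -74.0 kcal/mol, are about the same. One comparison remains, at the level that supplied the geometries: the barrier in electronic energy above the separated molecules at B3LYP-D3(BJ)/def2-SVP in the gas phase for the methyl member, 7.9 kcal/mol, is higher than that for the ethoxycarbonyl member, 0.3 kcal/mol.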